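`[CH:7]#[N+:3][NH-:6].O=[N+]([O-])c1ccc([C:2]#[CH:4])cc1`

Two bonds have to be made here, C7-C4 and N6-C2, and you can read both off the reaction as drawn: `[CH:7]#[N+:3][NH-:6].O=[N+]([O-])c1ccc([C:2]#[CH:4])cc1>>O=[N+]([O-])c1ccc(-[c:2]2[nH:6][n:3][cH:7][cH:4]2)cc1`. The step drawn here, read from left to right, is a 1,3-dipolar cycloaddition of a nitrile imine to an alkyne. What are you looking at on the left? One molecule is the nitrile imine, a chain of three atoms: C7 carries one hydrogen and a triple bond to N3, and N3 is joined to N6, which carries one hydrogen. The formal charges are plus on N3 and minus on N6. The other molecule is the alkyne, with its triple bond C4-C2. C4 is the terminal carbon with one hydrogen; C2 carries a benzene ring, and that ring has a nitro group para to C2. And on the right? You have a single molecule, a five-membered ring of C2, N6, N3, C7 and C4, with the nitro-substituted benzene ring on C2. Which bonds are gone? No bond is broken outright: C7-N3 and C4-C2, triple on the left, stand as ring bonds on the right, double in a Kekulé drawing of the ring. Where are the hydrogens in the product? There is one each on C7 and C4, and one on N6, the ring atom next to C2. N3 carries none, and the ring has no formal charge at N3 or N6.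

The comparison is of electronic energies in the gas phase; the two levels differ in how the energy is computed, not in the structures: the geometries are those of B3LYP-D3(BJ)/def2-SVP; by reaction energy is meant the difference between the separate, relaxed molecules of the two sides. This step's reaction energy reads -110.7 kcal/mol at B3LYP-D3(BJ)/def2-SVP and -102.6 kcal/mol at B3LYP-D3(BJ)/def2-TZVP: a shift of +8.1 kcal/mol. In this class, with 384 steps counted, shifts run from +7.9 kcal/mol to +10.2 kcal/mol in eight cases of ten, with a median of +8.7 kcal/mol; among those counted, this step lies inside that span. As to a further step of the class, add 8.7 kcal/mol to the value at B3LYP-D3(BJ)/def2-SVP, and the result estimates that step's reaction energy at B3LYP-D3(BJ)/def2-TZVP, with a margin of 1.5 kcal/mol, that span's farthest reach from its median; the margin is on the shift between the two levels alone, not on how accurate either level is. Worked on this step, -110.7 kcal/mol plus 8.7 kcal/mol makes -102.0 kcal/mol; the value computed at B3LYP-D3(BJ)/def2-TZVP is -102.6 kcal/mol; the difference, 0.6 kcal/mol, is inside the margin.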